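`Fc1c(F)c(F)c([N:9]=[N+:4]=[N-:3])c(F)c1F.FC(F)(F)[C:6]#[CH:8]`

Bonds to make: N9-C6 and N3-C8, in `Fc1c(F)c(F)c([N:9]=[N+:4]=[N-:3])c(F)c1F.FC(F)(F)[C:6]#[CH:8]>>Fc1c(F)c(F)c(-[n:9]2[n:4][n:3][cH:8][c:6]2C(F)(F)F)c(F)c1F`. As drawn, from left to right, this step is a 1,3-dipolar cycloaddition of an azide to an alkyne. Nothing drawn as a bond breaks outright here; the job is two new bonds and a rewrite of what lies between them. Left partner first: `[N-:3]=[N+:4]=[N:9]c1c(F)c(F)c(F)c(F)c1F` has a chain of three nitrogens, N9, N4 and N3, drawn with double bonds N9 to N4 and N4 to N3, a formal plus on N4 and a formal minus on N3. N9 hangs on a benzene ring, and the other five ring carbons each carry a fluorine. Right partner: `[CH:8]#[C:6]C(F)(F)F` has a triple bond between C6 and C8. C8 is the end of the molecule and bears a single hydrogen; C6 bears the trifluoromethyl group. Note the pairing, easy to mix up later: N9, the nitrogen on the fluorinated ring, bonds to C6, the carbon with the trifluoromethyl group, and N3, the other end of the nitrogen chain, bonds to C8, the carbon with the hydrogen. The product `Fc1c(F)c(F)c(-[n:9]2[n:4][n:3][cH:8][c:6]2C(F)(F)F)c(F)c1F` is a five-membered ring, running N9, N4, N3, C8, C6 and back to N9. As drawn, C6-C8 goes from triple bond to ring bond, and N9-N4 and N4-N3 each from double bond to ring bond. N9 now has three neighbours: N4, C6 and the fluorinated ring's carbon. The formal charges on N4 and N3 are gone in the product.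
A barrier is counted from the separated molecules; the geometries are those optimised in the gas phase, and a solvent model enters by single-point energies on them; one level serves throughout, B3LYP-D3(BJ)/def2-SVP, and the energies are electronic. For this step the calculation gives a barrier of 11.6 kcal/mol in a conductor-like polarizable continuum model of acetonitrile and of 10.2 kcal/mol in the SMD (solvation model based on density) continuum model of acetonitrile, a shift of -1.4 kcal/mol with the change of model. In the class as counted, 465 steps, the median shift of the barrier is -1.1 kcal/mol; eight of ten lie between -1.3 kcal/mol and -0.8 kcal/mol; this step, itself counted, lies below that span. Turning to a further step of this class, the class's rule gives that step's barrier in the SMD model of acetonitrile as the one in the conductor-like model of acetonitrile less 1.1 kcal/mol; the margin that goes with the estimate is 0.3 kcal/mol (so far does the span reach from its median); what the margin covers is the shift's spread among the counted steps, not a model's error. With this step's own numbers the rule reads 11.6 kcal/mol less 1.1 kcal/mol, or 10.5 kcal/mol, beside 10.2 kcal/mol computed in the SMD model of acetonitrile, a distance of 0.3 kcal/mol, inside the margin; had nothing been taken off, 1.4 kcal/mol would lie between the two; the margin goes by the span's longer side, so a step past the end that lies nearer the median may still be inside it.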